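Read the drawing for what sits on and next to the reacting atoms: `Fc1c(F)c(F)c(N2CC[C:5](=[O+:8][O-:7])CC2)c(F)c1F>>Fc1c(F)c(F)c(N2CC[C:5]3(CC2)[O:7][O:8]3)c(F)c1F`. The step drawn here, read from left to right, is a closure of a carbonyl oxide to a dioxirane. Start at C5, the carbon that reacts. What does it carry on the left? It has three neighbours: a methylene group on either side, both members of a six-membered ring, and O8, joined to it by a double bond. C5 bears no hydrogen. That six-membered ring also holds a nitrogen, and the nitrogen bears a pentafluorophenyl group, a benzene ring with a fluorine on each of its five other carbons. Now the oxygens. O8 carries a formal positive charge and has two neighbours, C5 and O7. O7 stands at the end of the chain, with a formal negative charge and O8 as its one neighbour. The molecule as a whole is neutral, with its two formal charges on adjacent atoms. Which bonds change? C5-O7 forms, and C5-O8 drops to a single bond. What is new in the product? It has a three-membered ring made of C5, O7 and O8, which shares C5 with the six-membered ring. C5 now bears two oxygens and two methylene groups, and neither oxygen carries a formal charge. Both barriers count from the reactant at its lowest located minimum, at B3LYP-D3(BJ)/def2-SVP in the gas phase, with geometries and harmonic frequencies of that level; in this class one molecule passes through the saddle point. The energy that vibrations keep at absolute zero, the zero-point energy, differs between starting point and saddle point: that difference is added to the electronic barrier. With zero-point energy the barrier of this step reads 20.0 kcal/mol, in electronic energy 20.7 kcal/mol: they differ by the correction, -0.7 kcal/mol. A median correction of -0.9 kcal/mol comes from 32 counted steps of the class; the range -1.4 kcal/mol to -0.7 kcal/mol covers four of five; the step told here lies at the upper end of that range. Taking 0.9 kcal/mol off the electronic barrier of each of these steps gave the one with zero-point energy to within 0.5 kcal/mol in at least four cases in five: the margin to keep. For this step the median correction gives 19.8 kcal/mol, the computed barrier 20.0 kcal/mol: a gap of 0.2 kcal/mol, inside the margin.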